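Question: for the addition of `[H]/[N:9]=[CH:7]\[CH3:2]` to `[H]/[N:3]=[N:1]\N`, which gives `N[N:1]([NH2:3])[NH:9][CH:7]=[CH2:2]`, how high is the barrier at each level of theory applied to the optimised structures?

Answer. Two bonds form, N3-H2 and N1-N9, and one bond, C2-H2, breaks. Reading the drawn structures further, C7-C2 rises to a double bond, N9-C7 drops to a single bond, and N1-N3 drops to a single bond. The hydrogen H2 leaves the methyl carbon C2 and ends on N3, while the imine nitrogen N9 becomes attached to N1, the central nitrogen of the other molecule. In the product, N1 carries three nitrogen neighbours, and the carbon chain ends in a vinyl group on N9. At the saddle point the reacting atoms N1, N3, H2, C2, C7 and N9 form a ring of six atoms.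

Two molecules have to meet, and a carbon-hydrogen bond has to be given up. How high is the barrier for this, and how far does the number depend on the level chosen? The convention comes before any energy: unless something else is named, an energy here is an electronic energy at B3LYP-D3(BJ)/def2-SVP in the gas phase, and a barrier is counted from the separated molecules.

The geometry's own level yields a barrier in electronic energy above the separated molecules at B3LYP-D3(BJ)/def2-SVP in the gas phase that comes to 33.1 kcal/mol. The structures stay as they were optimised; nothing is optimised anew for the values to come.

What happens to the number when the same basis set is kept? The calculation gives a barrier in electronic energy above the separated molecules at B3LYP/def2-SVP//B3LYP-D3(BJ)/def2-SVP in the gas phase that comes to 37.9 kcal/mol. Set against the starting value, in electronic energy in the gas phase, the change from B3LYP-D3(BJ)/def2-SVP to B3LYP/def2-SVP//B3LYP-D3(BJ)/def2-SVP raises the barrier, counted from the separated molecules, by 4.8 kcal/mol.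

Two levels remain. The next result is a barrier in electronic energy above the separated molecules at M06-2X/def2-TZVP//B3LYP-D3(BJ)/def2-SVP in the gas phase that comes to 43.1 kcal/mol. As a shift, in electronic energy in the gas phase, the change from B3LYP-D3(BJ)/def2-SVP to M06-2X/def2-TZVP//B3LYP-D3(BJ)/def2-SVP raises the barrier, counted from the separated molecules, by 9.9 kcal/mol.

What does the remaining level say? Here the answer is a barrier in electronic energy above the separated molecules at ωB97M-V/def2-TZVP//B3LYP-D3(BJ)/def2-SVP in the gas phase that comes to 44.4 kcal/mol. For this saddle point, in electronic energy in the gas phase, the change from B3LYP-D3(BJ)/def2-SVP to ωB97M-V/def2-TZVP//B3LYP-D3(BJ)/def2-SVP raises the barrier, counted from the separated molecules, by 11.3 kcal/mol.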